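Exam question: how do the bonds change along this step, and how high is its barrier?

The groups on the reacting atoms can be read off the reaction as drawn, `CCC[C:2]#[N+:9][S-:8].CNC(=O)[CH:1]=[CH2:7]>>CCC[C:2]1=[N:9][S:8][C@@H:1](C(=O)NC)[CH2:7]1`. In `CCC[C:2]#[N+:9][S-:8]`, the reacting atoms form a row of three. C2 carries a propyl group and is joined by a triple bond to N9, which bears a formal positive charge. N9 is joined in turn to S8, which bears a formal negative charge and has no further substituent. In the other reactant, `[CH2:7]=[CH:1]C(=O)NC`, C1 and C7 are the two ends of a carbon-carbon double bond. C7 is a methylene end with two hydrogens on it. C1 carries one hydrogen and the carbonyl carbon of an amide group, whose nitrogen bears one methyl group and one hydrogen. So the two alkene carbons differ: one bears a substituent and the other bears none.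

As drawn, from left to right, this step is a 1,3-dipolar cycloaddition of a nitrile sulfide to an alkene.

Setting the two sides of the reaction against each other gives the list of bond changes. Two bonds form: C2-C7 joins the carbon with the propyl group to the methylene end, and S8-C1 joins the sulfur to the carbon with the amide group. C2-N9 drops to a double bond, and C7-C1 drops to a single bond. The drawn product, `CCC[C:2]1=[N:9][S:8][C@@H:1](C(=O)NC)[CH2:7]1`, carries no formal charges and has a five-membered ring of three carbons, one nitrogen and one sulfur. Read around the ring, the atoms run C2, N9, S8, C1, C7 and back to C2. The propyl group stays on C2, and C1 keeps its hydrogen and the amide group and is drawn with a defined configuration.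

Three questions are open. Where on the path does the transition state lie? Do C2-C7 and S8-C1 change together or one after the other? And how high is the barrier?

What follows is electronic energy at B3LYP-D3(BJ)/def2-SVP in the gas phase wherever nothing else is named, with each barrier counted from the complex of the two partners. The charges are IAO charges and the bond orders are of Wiberg's kind, in the IAO basis.

The place to look at is the saddle point. The transition state lies at 33% of the stretch of the path in which the bonds change. Judged by how far the bond changes have come, the transition state is early. At that point the atoms to watch are C2 and C7, and S8 and C1: 33% into the stretch of the path in which the bonds change, the electronic energy at B3LYP-D3(BJ)/def2-SVP in the gas phase stands at 14.4 kcal/mol above the complex of the two partners; C2-C7 is 2.18 Å long (bond order 0.31), S8-C1 is 2.81 Å long (0.22). The step has a 14.4 kcal/mol barrier in electronic energy above the complex of the two partners at B3LYP-D3(BJ)/def2-SVP in the gas phase. Beside it stands a 17.9 kcal/mol barrier in electronic energy above the complex of the two partners at ωB97M-V/def2-TZVP//B3LYP-D3(BJ)/def2-SVP in the gas phase.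

Now to the two new bonds and their order. Along the path the bonds change in one stage. C2-C7 is half changed at 44% of the stretch of the path in which the bonds change, and S8-C1 is half changed at 54% of that stretch.

The same two pairs of atoms are the next thing to look at, near the close of the stretch: 97% into the stretch of the path in which the bonds change, the electronic energy at B3LYP-D3(BJ)/def2-SVP in the gas phase stands at 21.9 kcal/mol below the complex of the two partners; C2-C7 is 1.53 Å long (bond order 0.97), S8-C1 is 2.11 Å long (0.83). The point at 97% of that stretch is not the path's end: its energy stands 7.0 kcal/mol above the minimum at the product end of the path. The step shows a reaction energy of -28.9 kcal/mol in electronic energy between the minima at the two ends of the path at B3LYP-D3(BJ)/def2-SVP in the gas phase. On the same geometries the more reliable ωB97M-V/def2-TZVP gives this step a reaction energy of -37.1 kcal/mol.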